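The bonds stay. Every atom keeps its neighbours from start to end, and one drawing serves for both sides of the step. Here it is: `[O:4](C)[C@:2]1([c:1]2ccc(F)cc2)[CH2:9][CH2:8][C@H:7]([CH2:3][CH2:6]1)[NH:5]C(=O)c1[nH]c(=O)[nH]c(=O)c1N` No bond forms or breaks: this is a cyclohexane ring leaving its chair. I trace the moving ring: C2-C9-C8-C7-C3-C6. C2 carries the methoxy oxygen O4 and the fluorophenyl carbon C1. C7, across the ring, carries the amide nitrogen N5, and the amide leads on to an amino-substituted pyrimidine-dione. The origin of geometries and energies is OrbMol v2, a neural network potential. I fix the starting form first. The chair is the one in which O4 on C2 is equatorial, C1 on C2 is axial and N5 on C7 is equatorial. The path starts from this chair, which need not be the lower one.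

The forecaster began from plain cyclohexane, whose ring carbons had to pass a crest with several torsions almost eclipsed. At C2 the forecaster saw the fluorophenyl group pressed against the axial ring hydrogens and reasoned that leaving the chair splayed those contacts, which promised some relief at the end of the path. The forecaster also weighed the fully substituted centre, which stiffened torsion around C2 and added gauche contacts with the methoxy group, and judged that the crest gained less than the end point. The forecaster took the amide at C7 to ride along pseudo-equatorially at little cost, and with O4 and N5 trans saw no new hydrogen bond forming across the ring. The forecaster read the pyrimidine-dione as a spectator holding its internal hydrogen bond to the amino group, with perhaps a weak attraction between the amide and the cis aromatic ring. The forecaster committed to a barrier a little under the parent's and a somewhat reduced end energy.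

Now I hold that forecast against the calculation. The path comes first. A chair stands at the start and a twist-boat at the end. In the chair the ring's puckering amplitude is 0.57 Å, at the top 0.59 Å, in the twist-boat 0.79 Å. Numbers mean gas-phase electronic energy, counted from the starting minimum, where nothing else is named. The search lands on a saddle point 10.7 kcal/mol above the start in electronic energy. The barrier belongs to a single initial conformer. The guess for the barrier in electronic energy, 10.2 kcal/mol, came out 0.5 kcal/mol too low. With thermal terms added, I read a free energy barrier of 10.7 kcal/mol at 298 K (low modes after Grimme). I also note a barrier of 6.4 kcal/mol in electronic energy for the way back. I turn to the end point. The step ends 4.3 kcal/mol above its start in electronic energy. For the end minus the start in electronic energy the guess stood at 4.7 kcal/mol, 0.4 kcal/mol too high. The potential stands in for ωB97M-V with def2-TZVPD. In free energy at 298 K, the end minus the start is 4.2 kcal/mol. I stop at what was run. Other ways out of this chair, and the other chair, were not computed.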